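Student: How high is the barrier of this step, and how far does the number differ from one level of theory to another?

Tutor: Let us begin with what is drawn: `C1C[N+:9]([O-:6])=[CH:1]C1.C[C:2](C)=[CH:8]C(F)(F)F>>C[C:2]1(C)[C@@H:1]2CCC[N:9]2[O:6][C@H:8]1C(F)(F)F`. In `[O-:6][N+:9]1=[CH:1]CCC1` the five-membered ring holds N9, which bears O6 and is double-bonded to C1, and C1 carries one hydrogen. In `C[C:2](C)=[CH:8]C(F)(F)F` the double bond joins C2, which carries two methyl groups, to C8, which carries one hydrogen and the trifluoromethyl group. Now read the product: C1 is joined to the carbon with the two methyl groups, and O6 to the carbon with the trifluoromethyl group. C1-C2 and O6-C8 are the two new bonds. C1-N9 drops to a single bond, and C2-C8 drops to a single bond.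

As drawn, from left to right, this step is a 1,3-dipolar cycloaddition of a nitrone to an alkene.

The saddle point and the minima on both sides were optimised at B3LYP-D3(BJ)/def2-SVP, and each other level here is a single point on those geometries. At the saddle point the reacting atoms form a ring of five atoms, and the shape is exo. What does the geometry's own level give for the barrier and the reaction energy? And what shift comes with each other level?

One convention comes ahead of the numbers: unless the sentence names something else, read every energy as electronic energy at B3LYP-D3(BJ)/def2-SVP in the gas phase and every barrier as measured from the separated molecules. The calculation gives a barrier of 9.1 kcal/mol in electronic energy above the separated molecules at B3LYP-D3(BJ)/def2-SVP in the gas phase. For the whole step it finds a -24.9 kcal/mol reaction energy in electronic energy between the separate, relaxed molecules of the two sides at B3LYP-D3(BJ)/def2-SVP in the gas phase.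

Now change one thing at a time, beginning with a second functional on the same basis set. This single point carries a barrier of 7.8 kcal/mol in electronic energy above the separated molecules at PBE0-D3(BJ)/def2-SVP//B3LYP-D3(BJ)/def2-SVP in the gas phase. Beside it stands a -31.5 kcal/mol reaction energy in electronic energy between the separate, relaxed molecules of the two sides at PBE0-D3(BJ)/def2-SVP//B3LYP-D3(BJ)/def2-SVP in the gas phase. Set against B3LYP-D3(BJ)/def2-SVP, PBE0-D3(BJ)/def2-SVP//B3LYP-D3(BJ)/def2-SVP lowers the barrier, counted from the separated molecules, by 1.3 kcal/mol; both barriers are in electronic energy in the gas phase.

What of a third functional on that basis set? Here the step has a barrier of 10.4 kcal/mol in electronic energy above the separated molecules at ωB97X-D/def2-SVP//B3LYP-D3(BJ)/def2-SVP in the gas phase. With it comes a -32.3 kcal/mol reaction energy in electronic energy between the separate, relaxed molecules of the two sides at ωB97X-D/def2-SVP//B3LYP-D3(BJ)/def2-SVP in the gas phase. Set against B3LYP-D3(BJ)/def2-SVP, ωB97X-D/def2-SVP//B3LYP-D3(BJ)/def2-SVP raises the barrier, counted from the separated molecules, by 1.3 kcal/mol; both barriers are in electronic energy in the gas phase.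

Next comes a level that changes functional and basis set at once. It yields a barrier of 9.8 kcal/mol in electronic energy above the separated molecules at M06-2X/6-31G(d)//B3LYP-D3(BJ)/def2-SVP in the gas phase. For the two sides it yields a -36.1 kcal/mol reaction energy in electronic energy between the separate, relaxed molecules of the two sides at M06-2X/6-31G(d)//B3LYP-D3(BJ)/def2-SVP in the gas phase. Set against B3LYP-D3(BJ)/def2-SVP, M06-2X/6-31G(d)//B3LYP-D3(BJ)/def2-SVP moves the barrier, counted from the separated molecules, by 0.7 kcal/mol: the two values count as about the same; both barriers are in electronic energy in the gas phase.

Last comes the level that keeps the second functional and changes only the basis set. This single point carries a barrier of 14.2 kcal/mol in electronic energy above the separated molecules at PBE0-D3(BJ)/def2-TZVP//B3LYP-D3(BJ)/def2-SVP in the gas phase. Beside it stands a -24.8 kcal/mol reaction energy in electronic energy between the separate, relaxed molecules of the two sides at PBE0-D3(BJ)/def2-TZVP//B3LYP-D3(BJ)/def2-SVP in the gas phase. Set against B3LYP-D3(BJ)/def2-SVP, PBE0-D3(BJ)/def2-TZVP//B3LYP-D3(BJ)/def2-SVP raises the barrier, counted from the separated molecules, by 5.1 kcal/mol; both barriers are in electronic energy in the gas phase.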